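The diene `CS/[CH:3]=[CH:7]/[CH:9]=[CH2:8]` carries a methylthio group on the terminal carbon C3, and its other terminus, C8, is a bare methylene end. The aldehyde `c1cc(C[CH:6]=[O:5])ccn1` has O5 double-bonded to C6, and C6 bears a hydrogen and a methylene spacer leading to a pyridine ring. Two pairings of these termini are possible. In the one named meta, C8-C6 and C3-O5 form, as drawn for the exo meta path: `CS/[CH:3]=[CH:7]/[CH:9]=[CH2:8].c1cc(C[CH:6]=[O:5])ccn1>>CS[C@H:3]1[CH:7]=[CH:9][CH2:8][C@H:6](Cc2ccncc2)[O:5]1`. In the one named ortho, C3-C6 and C8-O5 form, as drawn for the exo ortho path: `CS/[CH:3]=[CH:7]/[CH:9]=[CH2:8].c1cc(C[CH:6]=[O:5])ccn1>>CS[C@@H:3]1[CH:7]=[CH:9][CH2:8][O:5][C@H:6]1Cc1ccncc1`. Each pairing goes by an exo and an endo path, which gives four paths from the same two molecules. In the meta products C3 is bonded to both sulfur and O5. In the ortho products O5 is bonded to C8, and C3 is bonded to C6. On all four paths the reacting atoms form a ring of six atoms at the transition state, C7-C9 gains double-bond character and C3-C7, C8-C9 and C6-O5 drop to single bonds.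

The forecaster reasoned that the sulfur lone pair would push electron density along the chain and leave C8 as the nucleophilic terminus. The forecaster expected that C8 would bond to the electrophilic carbon C6 and that O5 would bond to C3. The ortho pairing would set the donor terminus against the electrophilic carbon, and both ortho barriers should lie clearly above the meta ones. Within the meta pair the forecaster argued that a compact endo geometry would put the endo meta path just below the exo meta path. Within the ortho pair the forecaster reasoned that the endo approach would bring the pyridylmethyl group close to the methylthio group on the adjacent carbon, so the exo ortho path should have the smaller barrier of the two.

As for the convention, unless something else is named, an energy here is an electronic energy at ωB97M-V/def2-TZVP on geometries from B3LYP-D3(BJ)/def2-SVP in the gas phase and a barrier is counted from the separated molecules. The blind forecast that the barriers would rise in the order the endo meta path, the exo meta path, the exo ortho path and the endo ortho path holds as far as the calculation tells them apart: in rising order of the barrier in electronic energy above the separated molecules at ωB97M-V/def2-TZVP//B3LYP-D3(BJ)/def2-SVP in the gas phase: the endo meta path, 17.8 kcal/mol, and the exo meta path, 17.9 kcal/mol, about the same; the endo ortho path, 23.7 kcal/mol, and the exo ortho path, 24.5 kcal/mol, about the same.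

Between the two meta paths, the barrier in electronic energy above the separated molecules at ωB97M-V/def2-TZVP//B3LYP-D3(BJ)/def2-SVP in the gas phase of the endo meta path and that of the exo meta path lie 0.1 kcal/mol apart, which counts as about the same. The endo meta path and the exo meta path lie too close to name a winner. Turning to the ortho pairing, the barrier in electronic energy above the separated molecules at ωB97M-V/def2-TZVP//B3LYP-D3(BJ)/def2-SVP in the gas phase of the endo meta path lies 5.9 kcal/mol below that of the endo ortho path. For the exo ortho path, the barrier in electronic energy above the separated molecules at ωB97M-V/def2-TZVP//B3LYP-D3(BJ)/def2-SVP in the gas phase of the endo meta path lies 6.7 kcal/mol below that of the exo ortho path.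

For the transition states themselves, bond orders are Wiberg bond orders in the IAO basis, at B3LYP-D3(BJ)/def2-SVP. How far have the two new bonds come on each path? On the exo meta path, C8-C6 has covered 55% of the way to its product bond order at the transition state of the exo meta path, and C3-O5 has covered 23% of the way to its product bond order. At the transition state of the exo meta path, C8-C6 is further along than C3-O5. The two forming bonds have made 39% of their change in bond order on average at the transition state of the exo meta path, and the transition state of the exo meta path is early. The endo meta path comes next: C8-C6 has covered 63% of the way to its product bond order at the transition state of the endo meta path, and C3-O5 has covered 22% of the way to its product bond order. At the transition state of the endo meta path, C8-C6 is further along than C3-O5. The two forming bonds have made 42% of their change in bond order on average at the transition state of the endo meta path, and the transition state of the endo meta path is central.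

On the exo ortho path, C3-C6 has covered 45% of the way to its product bond order at the transition state of the exo ortho path, and C8-O5 has covered 42% of the way to its product bond order. The two forming bonds have made 44% of their change in bond order on average, and the transition state of the exo ortho path is central. The endo ortho path has its own pair of values: C3-C6 has covered 46% of the way to its product bond order at the transition state of the endo ortho path, and C8-O5 has covered 42% of the way to its product bond order. The two forming bonds have made 44% of their change in bond order on average, and the transition state of the endo ortho path is central. All four paths can be set side by side on one further measure: in rising order of the synchronicity at the transition state: the endo meta path, 0.51; the exo meta path, 0.58; the endo ortho path, 0.94, and the exo ortho path, 0.97, about the same.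

The products come next: in rising order of the reaction energy in electronic energy between the separate, relaxed molecules of the two sides at ωB97M-V/def2-TZVP//B3LYP-D3(BJ)/def2-SVP in the gas phase: the exo meta path, -33.3 kcal/mol; the endo meta path, -30.3 kcal/mol; the endo ortho path, -28.9 kcal/mol, and the exo ortho path, -28.8 kcal/mol, about the same. Does the reaction energy go along with the barrier here?

Among the four paths, in every pair that differs in both, the lower barrier in electronic energy above the separated molecules at ωB97M-V/def2-TZVP//B3LYP-D3(BJ)/def2-SVP in the gas phase goes with the lower reaction energy between the separate, relaxed molecules of the two sides.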